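Let us put the open chain `N[C:2](=[C:5]=O)/[CH:9]=[CH:8]\N` on the board next to the ring `N[C:2]1=[CH:9][CH:8](N)[C:5]1=O`. The forecaster thought of this at once as a ring closure of a conjugated chain. It pictured the terminal carbon C8 swinging toward the central ketene carbon C5. The drawn structures show what has to happen. C8-C5 forms, and with it a ring of four carbons closes, made of C2, C5, C8 and C9. C2-C5 drops to a single bond, C2-C9 rises to a double bond, and C9-C8 drops to a single bond. The carbon-oxygen double bond on C5 stays as drawn, and no bond breaks.

How high would the climb be? The forecaster reasoned that the cost would lie in twisting the conjugated chain and in building the small ring. It mistakenly thought that the amino group on C8 would make that end nucleophilic toward C5, whereas in an enamine the nucleophilic carbon is the far one, here C9. The forecaster argued that the amino group on C2 would work the other way by damping C5 and stabilizing the open chain, though the latter is probably mistaken, as an amino group directly on a ketene usually destabilizes it. From this balance it expected a barrier somewhat under that of the unsubstituted parent.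

Where would the saddle point sit? The forecaster held that closures of this kind should have a long forming bond. It reasoned that the donor on C8 would let the bond form a little later than usual. It guessed a C8-C5 distance roughly midway between a nonbonded contact and the final single bond, and it expected the transition state to be central.

Now we turn to the geometry. For the vocabulary we use, by bond order is meant the Wiberg bond order in the IAO basis, by charge the IAO charge, at B3LYP-D3(BJ)/def2-SVP. The calculation gives C8-C5 measuring 2.21 Å at the transition state and a bond order of 0.37 for C8-C5. On the way to the ring, C8-C5 has made 38% of its change in bond order. The ring bond ends as C8-C5 measuring 1.57 Å at the product end of the path. For the rest of the carbon frame the calculation gives a bond order of 1.27 for C2-C5 at the transition state, a bond order of 1.33 for C2-C9 and a bond order of 1.32 for C9-C8. As for the course of events, along the path the bonds change in one stage.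

What about the polar picture of the two ends? The calculation gives C5 with a charge of 0.35 e at the reactant end of the path and C8 with a charge of -0.04 e. At the saddle point we find C5 with a charge of 0.26 e at the transition state and C8 with a charge of -0.06 e.

Next we need energies, and for those the level is ωB97M-V/def2-TZVP//B3LYP-D3(BJ)/def2-SVP in the gas phase and the energies are given in electronic energy, unless something else is named; a barrier is counted from the minimum at the reactant end of the path. The calculation gives a barrier of 32.8 kcal/mol in electronic energy above the minimum at the reactant end of the path at ωB97M-V/def2-TZVP//B3LYP-D3(BJ)/def2-SVP in the gas phase. For the whole step it gives a reaction energy of -8.8 kcal/mol in electronic energy between the minima at the two ends of the path at ωB97M-V/def2-TZVP//B3LYP-D3(BJ)/def2-SVP in the gas phase.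

We go through the items one at a time. On the distance: the blind forecast of 2.15 Å for C8-C5 at the transition state came out 0.06 Å too short, which counts as a hit. On the place of the saddle point along the path: the blind forecast that the transition state would be central does not hold: the saddle point is early. On the height of the climb: the blind forecast of 23.0 kcal/mol for the barrier in electronic energy above the minimum at the reactant end of the path at ωB97M-V/def2-TZVP//B3LYP-D3(BJ)/def2-SVP in the gas phase came out 9.8 kcal/mol too low.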